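`N#C[C:11]1=[C:5](C#N)[C@H:7]2[CH2:2][CH2:3][C@@H:9]1[CH:6]=[C:8]2c1ccc(Cl)cc1`

Two cyano groups sit on C11 and C5, the carbons of one double bond, and a chlorophenyl group sits on C8, one end of the second double bond, in the reactant of `N#C[C:11]1=[C:5](C#N)[C@H:7]2[CH2:2][CH2:3][C@@H:9]1[CH:6]=[C:8]2c1ccc(Cl)cc1>>N#C[c:11]1[c:5](C#N)[cH:7][c:8](-c2ccc(Cl)cc2)[cH:6][cH:9]1.[CH2:2]=[CH2:3]`. C7 and C9 are the bridgehead carbons, each with one hydrogen. C7 is bonded to C5, C8 and C2; C9 is bonded to C11, C6 and C3. The reactant holds a six-membered ring spanned by a two-carbon bridge of two methylene carbons. Going to the right side, C7-C2 breaks and C9-C3 breaks. C2 and C3 leave as ethylene, and the six-membered ring becomes a benzene ring that carries both cyano groups and the chlorophenyl group. As drawn, from left to right, this step is a retro-Diels-Alder loss of an alkene from a bicyclooctadiene to an arene.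

From the structures one would expect the new benzene ring to be the driving force of the step. The forecaster reasoned that one new pi bond and the ring would repay the two lost sigma bonds. It reasoned that the extended conjugation of the biaryl product should add to the energy released. The forecaster expected the reaction to run downhill on balance. For the barrier, the forecaster argued that both breaking bonds would have to stretch before the ring could repay the cost. It thought that the cyano groups would make the diene fragment a weaker partner in the forward cycloaddition. That weaker partner should lower the barrier slightly.

Now the height of the climb. Unless something else is named, an energy here is an electronic energy at ωB97M-V/def2-TZVP on geometries from B3LYP-D3(BJ)/def2-SVP in the gas phase, and a barrier is counted from the reactant at its lowest located minimum. The calculation arrives at a 36.7 kcal/mol barrier in electronic energy above the reactant at its lowest located minimum at ωB97M-V/def2-TZVP//B3LYP-D3(BJ)/def2-SVP in the gas phase. The blind forecast of 36.0 kcal/mol for the barrier in electronic energy above the reactant at its lowest located minimum at ωB97M-V/def2-TZVP//B3LYP-D3(BJ)/def2-SVP in the gas phase lies 0.7 kcal/mol under the calculated value and counts as a hit.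

The count can also start on the path itself, and that zero yields a 36.7 kcal/mol barrier in electronic energy above the minimum at the reactant end of the path at ωB97M-V/def2-TZVP//B3LYP-D3(BJ)/def2-SVP in the gas phase.

The same geometries can be taken to other levels. The barrier in electronic energy above the reactant at its lowest located minimum in the gas phase, always with the saddle point and the minima on both sides as optimised at B3LYP-D3(BJ)/def2-SVP, comes to 30.9 kcal/mol at B3LYP-D3(BJ)/def2-SVP, 32.0 kcal/mol at B3LYP/6-31G(d), 35.9 kcal/mol at M06-2X/6-31G(d), 39.7 kcal/mol at ωB97X-D/def2-SVP and 36.7 kcal/mol at ωB97M-V/def2-TZVP. Set against the geometry's own level, going from B3LYP-D3(BJ)/def2-SVP to B3LYP/6-31G(d)//B3LYP-D3(BJ)/def2-SVP, in electronic energy in the gas phase, raises the barrier, counted from the reactant at its lowest located minimum, by 1.1 kcal/mol. Next in the comparison, going from B3LYP-D3(BJ)/def2-SVP to M06-2X/6-31G(d)//B3LYP-D3(BJ)/def2-SVP, in electronic energy in the gas phase, raises the barrier, counted from the reactant at its lowest located minimum, by 5.0 kcal/mol. Last of the three, going from B3LYP-D3(BJ)/def2-SVP to ωB97X-D/def2-SVP//B3LYP-D3(BJ)/def2-SVP, in electronic energy in the gas phase, raises the barrier, counted from the reactant at its lowest located minimum, by 8.8 kcal/mol.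

There remains the question of where the step leads. The calculation reports a reaction energy in electronic energy between the minima at the two ends of the path at B3LYP-D3(BJ)/def2-SVP in the gas phase that comes to 0.1 kcal/mol. The step also comes with a reaction energy in electronic energy between the minima at the two ends of the path at ωB97M-V/def2-TZVP//B3LYP-D3(BJ)/def2-SVP in the gas phase that comes to 3.3 kcal/mol. It further has a reaction energy in electronic energy between the separate, relaxed molecules of the two sides at ωB97M-V/def2-TZVP//B3LYP-D3(BJ)/def2-SVP in the gas phase that comes to 6.9 kcal/mol. The blind forecast of -12.0 kcal/mol for the reaction energy in electronic energy between the separate, relaxed molecules of the two sides at ωB97M-V/def2-TZVP//B3LYP-D3(BJ)/def2-SVP in the gas phase lies 18.9 kcal/mol under the calculated value. In electronic energy at this level, the guess that the reaction would run downhill does not hold.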